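Which bonds change in this silicon compound, and how high is the barrier?

Let us take it slowly and begin with the groups on the drawing: `C[N:7]([C:6](c1ccccc1Cl)=[O:1])[SiH:8](C)C>>C/[N:7]=[C:6](\c1ccccc1Cl)[O:1][SiH:8](C)C`. On the left, N7 carries three groups: a methyl group, the silicon atom Si8 and the carbonyl carbon C6. Si8 bears two methyl groups and one hydrogen besides its link to N7. C6 is double-bonded to O1 and also bears a benzene ring, and that ring has a chlorine on the ring carbon next to the one joined to C6. So N7, C6 and O1 form a chain of three atoms, with Si8 attached at the nitrogen end and nothing on O1 beyond C6.

The step drawn here, read from left to right, is a 1,3-shift of a silyl group from nitrogen to oxygen.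

Now take the changes one at a time, starting at silicon. The Si8-N7 bond breaks, and the Si8-O1 bond forms. Then look along the chain. N7-C6 rises to a double bond, and C6-O1 drops to a single bond. The drawing gives four changes in all: one bond forms, one breaks, and two change their order. The methyl group on N7, the two methyl groups and the hydrogen on Si8, and the chlorine-bearing ring on C6 stay where they are on both sides of the arrow. Neither side carries a formal charge.

What is new in the product is a silicon-oxygen bond and a carbon-nitrogen double bond. O1 now bears Si8, and N7 bears only its methyl group and C6.

B3LYP-D3(BJ)/def2-SVP, gas phase, for energies, geometries and harmonic frequencies alike; in this class one molecule passes through the saddle point, and both barriers count from the reactant at its lowest located minimum. Added here is the change in zero-point energy, the energy that a molecule's vibrations keep even at absolute zero. This reaction's barrier: 16.0 kcal/mol in electronic energy, 15.5 kcal/mol with zero-point energy; the correction is -0.5 kcal/mol. 104 reactions of the class are counted: their median correction is -0.5 kcal/mol, and four of five run from -0.8 kcal/mol to -0.3 kcal/mol. What to try on a further reaction of the class: take off 0.5 kcal/mol, allow a margin of 0.3 kcal/mol; at least four cases in five stayed inside that. Here: 15.5 kcal/mol with the median correction, 15.5 kcal/mol by the calculation: 0.0 kcal/mol apart, inside the margin.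

How often such an estimate holds was counted on some computed cases of the class; for further cases it may hold less often.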